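`C[Si](C)(C)[C:4]1=[CH:9][CH:7]=[CH:5][CH2:3][S:1]1`

Notes to self, starting from the drawing. The ring as drawn has six atoms, one of them sulfur. The trimethylsilyl group sits on C4, which is bonded to S1 and double-bonded to C9. On the other side of S1 stands C3, a methylene carbon with no substituent, joined to C5. The whole reaction: `C[Si](C)(C)[C:4]1=[CH:9][CH:7]=[CH:5][CH2:3][S:1]1>>C[Si](C)(C)[C:4](/[CH:9]=[CH:7]\[CH:5]=[CH2:3])=[S:1]`. Reading across the arrow, S1-C3 breaks. S1-C4 rises to a double bond, and so do C3-C5 and C7-C9. C5-C7 drops to a single bond, and C9-C4 does the same. The silyl group stays on C4 and ends up on the carbon of the new carbon-sulfur double bond.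

The step drawn here, read from left to right, is a six-electron ring opening of a 2H-thiopyran, in which the bond from sulfur to the saturated ring carbon breaks, to an open-chain thiocarbonyl compound with a cis middle double bond.

From the structures alone, what should this cost? The forecaster reasoned that a carbon-sulfur pi bond is weak, so the opening should cost energy. The conjugation of the open chain should recover part of that cost. The forecaster judged that the silyl group would not strongly stabilize the open form. The forecaster reasoned that the barrier would sit somewhat above that cost since the step is symmetry-allowed.

Now to how high the saddle point really stands. The level is ωB97M-V/def2-TZVP//B3LYP-D3(BJ)/def2-SVP in the gas phase, the energies are given in electronic energy and a barrier is counted from the reactant at its lowest located minimum, unless something else is named. For the climb from the ring, the calculation gives a barrier that comes to 32.9 kcal/mol in electronic energy above the reactant at its lowest located minimum at ωB97M-V/def2-TZVP//B3LYP-D3(BJ)/def2-SVP in the gas phase. On the height of the climb, the blind forecast of 28.0 kcal/mol for the barrier in electronic energy above the reactant at its lowest located minimum at ωB97M-V/def2-TZVP//B3LYP-D3(BJ)/def2-SVP in the gas phase turned out 4.9 kcal/mol too low.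

Next, the zero of that count. Starting instead from the minimum at the reactant end of the path, the same saddle point has a barrier that comes to 32.8 kcal/mol in electronic energy above the minimum at the reactant end of the path at ωB97M-V/def2-TZVP//B3LYP-D3(BJ)/def2-SVP in the gas phase.

Then the same geometries under other levels. Side by side, the barrier in electronic energy above the reactant at its lowest located minimum in the gas phase, always with the saddle point and the minima on both sides as optimised at B3LYP-D3(BJ)/def2-SVP, comes to 25.0 kcal/mol at B3LYP-D3(BJ)/def2-SVP, 25.8 kcal/mol at B3LYP-D3(BJ)/def2-TZVP, 31.9 kcal/mol at M06-2X/def2-TZVP, 29.4 kcal/mol at PBE0-D3(BJ)/def2-SVP and 32.9 kcal/mol at ωB97M-V/def2-TZVP. Now each shift against the level that made the geometries. Start with the basis set: with B3LYP-D3(BJ)/def2-SVP as the reference, B3LYP-D3(BJ)/def2-TZVP//B3LYP-D3(BJ)/def2-SVP moves the barrier, counted from the reactant at its lowest located minimum, by no more than 0.8 kcal/mol, in electronic energy in the gas phase: the two values count as about the same. Then the functional: with B3LYP-D3(BJ)/def2-SVP as the reference, M06-2X/def2-TZVP//B3LYP-D3(BJ)/def2-SVP gives a barrier, counted from the reactant at its lowest located minimum, that is 6.9 kcal/mol higher, in electronic energy in the gas phase. The third comparison is a further functional: with B3LYP-D3(BJ)/def2-SVP as the reference, PBE0-D3(BJ)/def2-SVP//B3LYP-D3(BJ)/def2-SVP gives a barrier, counted from the reactant at its lowest located minimum, that is 4.4 kcal/mol higher, in electronic energy in the gas phase.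

Where does the step lead? The step has a reaction energy of 24.4 kcal/mol in electronic energy between the reactant and the product, each at its lowest located minimum at ωB97M-V/def2-TZVP//B3LYP-D3(BJ)/def2-SVP in the gas phase. The blind forecast of 12.0 kcal/mol for the reaction energy in electronic energy between the reactant and the product, each at its lowest located minimum at ωB97M-V/def2-TZVP//B3LYP-D3(BJ)/def2-SVP in the gas phase turned out 12.4 kcal/mol too low. The path has a reaction energy of 29.0 kcal/mol in electronic energy between the minima at the two ends of the path at ωB97M-V/def2-TZVP//B3LYP-D3(BJ)/def2-SVP in the gas phase. The path also has a reaction energy of 22.7 kcal/mol in electronic energy between the minima at the two ends of the path at B3LYP-D3(BJ)/def2-SVP in the gas phase.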